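The starting molecule is a methyl ketone whose neighbouring quaternary carbon carries two methyl groups and a nitrogen bearing both a hydroxyl and a nitroso group. In the product the same carbon sits on the other nitrogen, which now holds an oxide oxygen and a double bond to the hydroxyl-bearing nitrogen.

`CC(=O)[C:7](C)(C)[N:1](O)[N:5]=O>>CC(=O)[C:7](C)(C)/[N+:5]([O-])=[N:1]/O`

The carbon hops from one nitrogen to its neighbour: C7-N5 forms and C7-N1 breaks.

Bond by bond, the Wiberg order (IAO basis, at B3LYP-D3(BJ)/def2-SVP) at the reactant end of the path, then at the transition state, then at the product end: C7-N5 0.01, 0.23, 0.88; C7-N1 0.94, 0.24, 0.01.

C7-N1 is the link from the quaternary carbon to the hydroxyl-bearing nitrogen, C7-N5 the new link to the nitroso nitrogen, and at the transition state C7-N1, which breaks, has gone through 75% of its change in bond order, the most among the bonds that form or break, and C7-N5, which forms, through 26%, the least.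

Over the bonds that form or break (C7-N5 and C7-N1) the synchronicity at the transition state comes to 0.51; at 1 all of them would have gone through the same share of their change in bond order.

Again reactant end, transition state, product end of the path: the labelled atoms' IAO charges, at B3LYP-D3(BJ)/def2-SVP, in e: N5 0.08, 0.09, 0.32; C7 0.10, 0.14, 0.09; N1 0.16, 0.00, -0.04.

N1 is the nitrogen that keeps its hydroxyl group throughout and ends up doubly bonded to N5; among the labelled atoms N1 has become more negative by 0.16 e on the way to the transition state, more than any other.

Summed without regard to sign, the charge on the labelled atoms is smaller at the transition state than at either end of the path.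

N5 is drawn neutral in the nitroso group and with a formal positive charge in the product, next to the oxide oxygen. The larger part of the shift in charge on the labelled atoms takes place after the transition state.

For the move of the quaternary carbon C7 between the two nitrogens, the calculation finds a 46.8 kcal/mol barrier in electronic energy above the minimum at the reactant end of the path at ωB97M-V/def2-TZVP//B3LYP-D3(BJ)/def2-SVP in the gas phase.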